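`COC[S@@:8](=O)[O:1][C:3](C)(C)[C:4]#[CH:5]>>COC[S:8](=O)([CH:5]=[C:4]=[C:3](C)C)=[O:1]`

`C[C:3](C)([C:4]#[CH:5])[O:1][S@@:8](=O)C(F)(F)F>>C[C:3](C)=[C:4]=[CH:5][S:8](=O)(C(F)(F)F)=[O:1]`

Taken from left to right as drawn, the one reaction is a [2,3] rearrangement of a propargyl sulfinate to an allenyl sulfone and so is the other.

Both reactions share the same reacting atoms and the same changes of bond. On the left-hand side of the methoxymethyl member and of the trifluoromethyl member, O1 bridges S8 and C3 through two single bonds; C3 carries two methyl groups and C4; and C4 is joined by a triple bond to C5, the terminal carbon, which bears one hydrogen. On the right-hand side of each, S8 is bonded to C5 and to two doubly bound oxygens, one of them O1, and C5, C4 and C3 form an allene chain that ends in the two methyl groups. The right-hand side has a bond that the left-hand side lacks: C5-S8 forms. C3-O1 breaks. O1-S8 rises to a double bond, and C4-C3 rises to a double bond. C5-C4, triple on the left-hand side, is a double bond on the right-hand side. The one group that is changed stands on S8: a methoxymethyl group in the methoxymethyl member, a trifluoromethyl group in the trifluoromethyl member. On both sides of each reaction this group sits directly on S8, an atom whose bonds change, through its carbon; the oxygen of the methoxymethyl group and the fluorines of the trifluoromethyl group are bonded to that carbon.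

The structures of reactants and products were optimised once, at B3LYP-D3(BJ)/def2-SVP, and both levels use them; one definition serves both members: right-hand side less left-hand side, taken between the reactant and the product, each at its lowest located minimum; lower means further towards the negative; at 1.0 kcal/mol or less apart, two reaction energies are too close to call; the four reaction energies are electronic energies, computed for the gas phase. Taken at B3LYP-D3(BJ)/def2-SVP, the reaction energy is -3.4 kcal/mol in the methoxymethyl member's case and -1.8 kcal/mol in the trifluoromethyl member's: a difference of 1.6 kcal/mol, and the methoxymethyl member lies lower. At ωB97M-V/def2-TZVP the methoxymethyl member shows a reaction energy of -14.4 kcal/mol, the trifluoromethyl member one of -12.1 kcal/mol; the two differ by 2.3 kcal/mol, with the methoxymethyl member the lower. Subtracting the methoxymethyl member's reaction energy from the trifluoromethyl member's gives the energy of a formal exchange: the trifluoromethyl member's reaction forwards, the methoxymethyl member's backwards. The step from B3LYP-D3(BJ)/def2-SVP to ωB97M-V/def2-TZVP changes the reaction energy of the methoxymethyl member by -11.0 kcal/mol and that of the trifluoromethyl member by -10.3 kcal/mol: the difference goes from +1.6 kcal/mol to +2.3 kcal/mol, a change of 0.7 kcal/mol. Within the class (39 counted pairs from 33 reactions), this change of level shifts a reaction energy by 12.5 kcal/mol and the difference within a pair by 0.4 kcal/mol, median sizes; in eight pairs out of ten the difference changes by at most 1.3 kcal/mol; ranking is possible at B3LYP-D3(BJ)/def2-SVP for 13 pairs: at ωB97M-V/def2-TZVP the ranking comes out the same in 8, opposite in none, too close to call in 5; that count includes this pair. If the pair is a new one of this class, take the difference as it stands at B3LYP-D3(BJ)/def2-SVP and use that value at ωB97M-V/def2-TZVP: eight pairs out of ten stay within 1.3 kcal/mol; of the 13 ranked pairs the ranking survives in 8; one reaction energy alone shifts by 12.5 kcal/mol in the median, at least double the 0.4 kcal/mol of a difference; the counts compare one setting with the other and give no verdict on either level. For this pair the rule is off by 0.7 kcal/mol, a miss within the 1.3 kcal/mol that covers eight pairs in ten; the methoxymethyl member stays the lower member, at B3LYP-D3(BJ)/def2-SVP and at ωB97M-V/def2-TZVP.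

How often such an estimate holds was counted on some computed cases of the class; for further cases it may hold less often.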